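`C1CC1[C:9]1=[CH:5][CH2:3][CH2:7]1`

Start with what is attached: a cyclopropyl group sits on C9, and C9 is one of the two alkene carbons in the four-membered ring of the reactant. The step as drawn, with labels on the reacting atoms: `C1CC1[C:9]1=[CH:5][CH2:3][CH2:7]1>>C1CC1[C:9]([CH:5]=[CH2:3])=[CH2:7]`. As drawn, from left to right, this step is an electrocyclic ring opening of a cyclobutene.

Going round the four-membered ring of the reactant: C9, C5, C3, C7, and back to C9. C9 carries the cyclopropyl group and has no hydrogen. C5 is the other alkene carbon and carries one hydrogen. C3 and C7 are the two saturated ring carbons, with two hydrogens each; C7 is bonded to C9, and C3 to C5. The cyclopropyl group is attached through one of its unlabelled carbons, and all three bonds of its three-membered ring appear unchanged in both drawings. No hydrogen changes its carbon in this step.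

Four bonds change. C7-C3, the ring bond opposite the double bond, breaks. C9-C5, the double bond of the reactant, drops to a single bond. C7-C9 rises to a double bond, and C5-C3 rises to a double bond. The pairs C7-C9, C5-C3 and C9-C5 are already bonded in the reactant, and the one pair that parts is C7 and C3.

What is new in the product is an open chain: a diene with two double bonds, C7-C9 and C5-C3, and with C7 and C3 as its methylene ends. C9 now bears the cyclopropyl group at an inner position of that chain.

Geometries from B3LYP-D3(BJ)/def2-SVP; on them electronic energies in the gas phase, barriers from the reactant at its lowest located minimum. Between M06-2X/def2-TZVP and ωB97M-V/def2-TZVP this step's barrier moves by +0.1 kcal/mol: from 37.3 kcal/mol to 37.4 kcal/mol. The 208 steps of its class computed alike show +0.3 kcal/mol in the median for that change, eight of ten between 0.0 kcal/mol and +0.9 kcal/mol: this step lies inside that span. The class's median move, +0.3 kcal/mol, is small: what counts on a next step of this class computed alike is the allowance: the barrier at M06-2X/def2-TZVP with the median added came within 0.6 kcal/mol of the barrier at ωB97M-V/def2-TZVP in eight of ten or more of these steps. For this step too the sum came within the allowance: 37.6 kcal/mol, 0.2 kcal/mol from its barrier at ωB97M-V/def2-TZVP.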